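`[CH:1]#[N+:3][CH2-:2].COC[C:6]#[CH:5]>>COC[C:6]1=[CH:5][CH:1]=[N:3][CH2:2]1`

`[CH:1]#[N+:3][CH2-:2].CC(C)[C:6]#[CH:5]>>CC(C)[C:6]1=[CH:5][CH:1]=[N:3][CH2:2]1`

The two reactions drawn here belong to one class: read from left to right, each is a 1,3-dipolar cycloaddition of a nitrile ylide to an alkyne.

The nitrile ylide is the same in both the methoxymethyl member and the isopropyl member: a three-atom chain with C1, a carbon bearing one hydrogen, triple-bonded to a positively charged N3, and C2, a negatively charged methylene end, on the far side of N3. The other partner in each is a terminal alkyne, with its hydrogen on C5. Two bonds form, C1-C5 and C2-C6, and none breaks. C5-C6, a triple bond in the alkyne, is a double bond in the product. The one group that changes sits directly on C6, a carbon that takes a new bond: methoxymethyl in one member, isopropyl in the other. Each product is a neutral five-membered ring with one nitrogen. That ring holds a carbon-carbon double bond and a carbon-nitrogen double bond.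

One set of geometries, from the gas phase, serves both media; for either member a barrier is the height above the separated molecules; the kind of energy and the level stay the same throughout: electronic energy, at B3LYP-D3(BJ)/def2-SVP; at 1.0 kcal/mol or less a gap counts as too close to call. The methoxymethyl member's barrier stands at 5.4 kcal/mol and the isopropyl member's at 8.1 kcal/mol in the gas phase, a gap of 2.7 kcal/mol with the methoxymethyl member as the lower. In a conductor-like polarizable continuum model of acetonitrile the calculation gives 7.1 kcal/mol for the methoxymethyl member and 10.3 kcal/mol for the isopropyl member; the gap is 3.2 kcal/mol, and the lower barrier is the methoxymethyl member's. Set against the gas phase, the conductor-like model of acetonitrile moves the methoxymethyl member's barrier by +1.7 kcal/mol and the isopropyl member's by +2.2 kcal/mol; with its sign, as the isopropyl member's barrier less the methoxymethyl member's, the gap reads +2.7 kcal/mol and then +3.2 kcal/mol: a move of 0.5 kcal/mol. Across 242 counted pairs of 245 reactions in this class, a gap moves by 0.4 kcal/mol in the median where a barrier moves by 1.8 kcal/mol (sizes alone), and by 0.8 kcal/mol or less in eight pairs of ten; taken over the 167 pairs whose gap is called in the gas phase: the same order in the conductor-like model of acetonitrile in 154, the other order in none, too close to call in 13; the class's count takes in this pair too. With a further pair of the class in view, carry the gap over from the gas phase to the conductor-like model of acetonitrile unchanged and allow 0.8 kcal/mol, which covers eight cases of ten; the barriers themselves move at least twice as far: 1.8 kcal/mol in the median against 0.4 kcal/mol; these numbers are on the change of medium alone, not on how true the continuum model is. The gap of this pair moves by 0.5 kcal/mol, which lies within the 0.8 kcal/mol that covers eight cases of ten; the pair's order holds: the methoxymethyl member has the lower barrier in the gas phase and in the conductor-like model of acetonitrile.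

How often such an estimate holds was counted on some computed cases of the class; for further cases it may hold less often.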